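In `Br[C:2]([CH:5]=[C:9]=[O:3])=[O:6].C[C:1](C(F)(F)F)=[O:7]>>C[C@:1]1(C(F)(F)F)[O:6][C:2](Br)=[CH:5][C:9](=[O:3])[O:7]1`, the bonds to be made are O6-C1 and C9-O7, and no pair of atoms comes apart. As drawn, from left to right, this step is a [4+2] cycloaddition of an alpha-oxoketene with a carbonyl compound to a 1,3-dioxin-4-one.

One molecule, `[O:3]=[C:9]=[CH:5][C:2](=[O:6])Br`, is a ketene: C5 is doubly bonded to C9, and C9 is doubly bonded to O3. C5 also bears one hydrogen and the carbon C2, and C2 carries bromine and a double bond to O6. The other molecule, `C[C:1](=[O:7])C(F)(F)F`, is a ketone: its carbonyl carbon C1 is doubly bonded to O7 and bears a methyl group and a trifluoromethyl group. The reacting chain of the ketene runs through O6, C2, C5 and C9, with O6 and C9 as its two ends; the ketone contributes C1 and O7. O6 joins C1, and O7 joins C9. O6-C2 drops to a single bond, C5-C9 drops to a single bond, and C1-O7 drops to a single bond. C2-C5 rises to a double bond. O3 is drawn doubly bonded to C9 on both sides of the arrow.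

The two molecules are joined in a single product, `C[C@@:1]1(C(F)(F)F)[O:7][C:9](=[O:3])[CH:5]=[C:2](Br)[O:6]1`. What is new in it is a six-membered ring, closed by O6-C1 and C9-O7. C1 now bears the two ring oxygens O6 and O7 beside its methyl and trifluoromethyl groups, and it is drawn with one defined configuration. C2 bears bromine on the new ring double bond to C5, and C9 stands as a carbonyl carbon between C5 and O7.

Both barriers count from the separated molecules, at B3LYP-D3(BJ)/def2-SVP, with geometries and harmonic frequencies of that level, as ideal gases at 298.15 K and 1 atm each; in this class two molecules meet at the saddle point. The Gibbs free energy of activation is the electronic barrier plus the changes in zero-point energy and thermal enthalpy, plus the entropy term, which is minus the temperature times the change in entropy. This reaction's barrier: 2.1 kcal/mol in electronic energy, 18.3 kcal/mol in free energy; the correction is +16.2 kcal/mol. Two molecules become one unit at the saddle point, so free motion turns into vibration: the entropy term alone comes to +15.2 kcal/mol. 66 reactions counted for the class: a median correction of +15.2 kcal/mol, four in five between +14.0 kcal/mol and +16.2 kcal/mol; here it lies at the upper end of that range. Adding 15.2 kcal/mol to the electronic barrier of each of these reactions gave the one in free energy to within 1.2 kcal/mol in at least four cases in five: the margin to keep. This reaction's own sum, 17.3 kcal/mol, misses the computed 18.3 kcal/mol by 1.0 kcal/mol: inside the margin.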